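The bonds to make and break in `[CH2:9]=[CH2:8].CO[CH2:6][CH3:1]>>CO[CH:6]=[CH2:1].[CH3:8][CH3:9]` are these: H6-C9 and C8-H1 form, C6-H6 and C1-H1 break. The class of this step gathers steps that start from two molecules, drawn from a public data set and recomputed at one level, in each of which, as here, two carbon-hydrogen bonds form, two carbon-hydrogen bonds break, a carbon-carbon single bond becomes a double bond and a carbon-carbon double bond becomes a single bond. Of a structure only the changing bonds, and which of them have an atom in common, decide on membership; 10 non-hydrogen atoms is the largest member's size.

One partner is ethene, `[CH2:9]=[CH2:8]`, whose two carbons, C8 and C9, are joined by the double bond and each carry two hydrogens, with no other group on either carbon. The other partner is ethyl methyl ether, `[CH3:1][CH2:6]OC`. C6 is the carbon of its ethyl group that is bonded to oxygen: it carries the methoxy group, H6, a second hydrogen and C1. C1 is the methyl end of the ethyl group and carries H1 and two further hydrogens. The two hydrogens that react therefore sit on neighbouring carbons of the ether, one of them on the carbon bearing oxygen. At the saddle point the reacting atoms C6, H6, C9, C8, H1 and C1 form a ring of six atoms. In the products C6-C1 rises to a double bond and C8-C9 drops to a single bond. The ether has become methyl vinyl ether, `[CH2:1]=[CH:6]OC`, with C6 bearing the methoxy group and one hydrogen and C1 bearing two hydrogens. Ethene has become ethane, `[CH3:8][CH3:9]`, with the former H6 on C9 and the former H1 on C8.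

In this class two molecules meet at the saddle point; its barriers here are measured from the separated molecules, at B3LYP-D3(BJ)/def2-SVP, on that level's own geometries and harmonic frequencies, each gas ideal at 1 atm, 298.15 K. A free energy of activation holds more than the electronic barrier: the changes in zero-point energy and thermal enthalpy, and the entropy change times minus the temperature. In electronic energy the barrier is 43.2 kcal/mol, in free energy 50.4 kcal/mol: this step's correction comes to +7.2 kcal/mol. The entropy term alone comes to +11.5 kcal/mol: at the saddle point two molecules move as one unit, and free motion has turned into vibration. +8.1 kcal/mol is the median correction over 74 of the class's steps, and +7.2 kcal/mol to +9.0 kcal/mol holds four in five of them; the step told here lies at the lower end of that range. On a further step of the class add 8.1 kcal/mol to the electronic barrier and keep a margin of 0.9 kcal/mol: that held in at least four of five counted steps. On this step the rule predicts 51.3 kcal/mol, the calculation finds 50.4 kcal/mol, 0.9 kcal/mol away, inside the margin. On the same geometries the more reliable ωB97M-V/def2-TZVP gives this step an electronic barrier of 51.8 kcal/mol.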